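`FC(F)(F)c1ccc([N:7]=[N+:9]=[N-:8])cc1.N#C[CH:1]=[CH2:6]>>N#C[C@@H:1]1[N:7](c2ccc(C(F)(F)F)cc2)[N:9]=[N:8][CH2:6]1`

`C[Si](C)(C)[N:7]=[N+:9]=[N-:8].N#C[CH:1]=[CH2:6]>>C[Si](C)(C)[N:7]1[N:9]=[N:8][CH2:6][C@H:1]1C#N`

The two reactions drawn here belong to one class: read from left to right, each is a 1,3-dipolar cycloaddition of an azide to an alkene.

What stays the same in both reactions is the alkene and the reacting core of the azide. The alkene carries a cyano group on C1, and its other end, C6, is a methylene carbon. The azide is a chain of three nitrogen atoms: N7 bears the substituent, N9 stands in the middle with a formal positive charge, and N8 is the terminal atom with a formal negative charge. In the 4-(trifluoromethyl)phenyl member and the trimethylsilyl member alike, two bonds form in the same step, N7-C1 and N8-C6. No bond breaks as drawn: C1-C6 drops to a single bond, and N7-N9 drops to a single bond.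

The one group that is changed stands on N7, an atom that gains a bond in the reaction. In the 4-(trifluoromethyl)phenyl member, N7 is bonded to a carbon of a benzene ring, and the trifluoromethyl group stands on the ring carbon opposite. In the trimethylsilyl member, N7 is bonded to a silicon atom that carries three methyl groups.

Each product is a five-membered ring of N7, N9, N8, C6 and C1, with a double bond between N9 and N8. The changed group remains on N7, now a ring atom bonded to C1 and N9, and the cyano group remains on C1.

Every barrier below is an electronic energy at B3LYP-D3(BJ)/def2-SVP; which barrier is the lower is said only for gaps over 1.0 kcal/mol; the geometries come from the gas phase for both media; the zero of both barriers is the separated molecules.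

The 4-(trifluoromethyl)phenyl member comes to a barrier of 13.3 kcal/mol in the gas phase, the trimethylsilyl member to one of 13.4 kcal/mol; the gap, 0.1 kcal/mol, is too close to call.

For the 4-(trifluoromethyl)phenyl member the barrier in a conductor-like polarizable continuum model of acetonitrile is 14.1 kcal/mol, for the trimethylsilyl member it is 15.8 kcal/mol; the gap is 1.7 kcal/mol, and the lower barrier is the 4-(trifluoromethyl)phenyl member's.

With the change of medium the 4-(trifluoromethyl)phenyl member's barrier moves by +0.8 kcal/mol and the trimethylsilyl member's by +2.4 kcal/mol; the trimethylsilyl member's barrier less the 4-(trifluoromethyl)phenyl member's makes a gap of +0.1 kcal/mol before the change and of +1.7 kcal/mol after, a move of 1.6 kcal/mol.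

Across 490 counted pairs of 505 reactions in this class, the same change of medium moves a barrier by 1.4 kcal/mol in the median and a pair's gap by 0.5 kcal/mol, sizes without sign; eight of ten gaps move by 1.1 kcal/mol or less; of the 278 pairs whose gap is called in the gas phase, the order is kept in the conductor-like model of acetonitrile by 228, turned round by none and too close to call for 50; the count holds this pair too.

For a further pair of this class, the gap in the gas phase carries over to the conductor-like model of acetonitrile as it is, within 1.1 kcal/mol in eight cases of ten; a barrier by itself moves by 1.4 kcal/mol in the median, at least twice as far as a gap (0.5 kcal/mol); these numbers are on the change of medium alone, not on how true the continuum model is.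

The gap of this pair moves by 1.6 kcal/mol, which lies beyond the 1.1 kcal/mol of eight in ten; in the gas phase the two are too close to call; in the conductor-like model of acetonitrile the 4-(trifluoromethyl)phenyl member has the lower barrier.

How often such an estimate holds was counted on some computed cases of the class; for further cases it may hold less often.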